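`CC/[CH:7]=[N+:1](/C)[O-:5].CO/[CH:6]=[CH:4]/C`

Two bonds have to be made, C7-C4 and O5-C6, and I write the step out with its labels: `CC/[CH:7]=[N+:1](/C)[O-:5].CO/[CH:6]=[CH:4]/C>>CC[C@@H:7]1[N:1](C)[O:5][C@H:6](OC)[C@H:4]1C`. As drawn, from left to right, this step is a 1,3-dipolar cycloaddition of a nitrone to an alkene. Nothing has to break outright: no pair of atoms joined in the reactants comes apart in the drawn product. C7-N1 drops to a single bond. C4-C6 drops to a single bond. That is my list of drawn changes, and I move on to the atoms.

In the nitrone, C7 carries an ethyl group and one hydrogen and is double-bonded to N1. N1 carries a methyl group, the positive formal charge and O5. O5 carries the negative formal charge. In the alkene, C4 carries a methyl group, C6 carries a methoxy group, and each has one hydrogen. The drawn product has a five-membered ring. I walk round it: C7, N1, O5, C6, C4, and back to C7. So C4 stands between C7 and C6, and O5 stands between N1 and C6. N1 and O5 carry no formal charge in the drawn product. It has three stereocentres, at C7, C4 and C6. The path I follow is the endo one, and its reference group is the methyl group on C4.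

Now I walk the path, and I fix my terms for it: unless the sentence names something else, read every energy as electronic energy at B3LYP-D3(BJ)/def2-SVP in the gas phase and every barrier as measured from the complex of the two partners. For the bonds, bond orders are Wiberg bond orders in the IAO basis and charges are IAO charges. I start with the two pairs that have to join, C7 with C4 and O5 with C6. At 3% of the stretch of the path in which the bonds change, the electronic energy at B3LYP-D3(BJ)/def2-SVP in the gas phase is 7.2 kcal/mol above the complex of the two partners, with C7-C4 at 2.62 Å (bond order 0.07), O5-C6 at 2.56 Å (0.06).

Where does the transition state lie? The transition state lies at 41% of the stretch of the path in which the bonds change. And how high is it? The climb comes out as a barrier of 15.9 kcal/mol at B3LYP-D3(BJ)/def2-SVP in the gas phase, in electronic energy, above the complex of the two partners. A second method gives a barrier of 19.3 kcal/mol at ωB97M-V/def2-TZVP//B3LYP-D3(BJ)/def2-SVP in the gas phase, in electronic energy, above the complex of the two partners. Is this transition state early or late? Early or late is judged here by the bond orders: on average the two forming bonds have come 36% of their way at the transition state (early under 40%, late over 60%), which makes it early; the place on the way, in per cent of the stretch, is a second measure. The path runs in one stage.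

Then I go back to the same two pairs, C7 with C4 and O5 with C6. At 74% of the stretch of the path in which the bonds change, the electronic energy at B3LYP-D3(BJ)/def2-SVP in the gas phase is 0.5 kcal/mol below the complex of the two partners, with C7-C4 at 1.67 Å (bond order 0.87), O5-C6 at 1.87 Å (0.64). From the point at 74% of that stretch the energy has 24.4 kcal/mol yet to fall to the minimum at the product end of the path. The calculation gives a -24.9 kcal/mol reaction energy at B3LYP-D3(BJ)/def2-SVP in the gas phase, in electronic energy, between the minima at the two ends of the path.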